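What the forecaster could see: the structures, the list of bonds that change, the level and the medium. What it could not see: any number from the calculation. So I start where it started, with the step as drawn, `[H]/N=C(/O[CH2:9]C)[C:1]#[N:6]>>[H]/N=C1/O[C@H:9](C)/[C:1]1=[N:6]\[H]`.

Reading it off: C9 is the ether carbon, bonded to the oxygen and a methyl group and carrying H9. C1 is the cyano carbon, N6 the cyano nitrogen, and C1 hangs on the imidate carbon. C9 and C1 are linked through the oxygen and the imidate carbon, so the new bond closes a ring of four atoms: C9, the oxygen, the imidate carbon and C1. C9-C1 forms, N6-H9 forms and C9-H9 breaks, so H9 moves from carbon to nitrogen in the same step. The triple bond C1-N6 of the reactant is drawn as a double bond in the product. The other nitrogen, on the imidate carbon, keeps its hydrogen on both sides.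

The forecaster pictured C9, H9, N6 and C1 as a tight four-centre array. It reasoned that H9 would have to bridge two atoms being pulled into bonding distance at once. It also thought that orbital overlap would be poor in so small a cycle. The forecaster argued that both points would push the barrier up. It thought the ether oxygen and the methyl group on C9 would help the departure of H9 only marginally. The forecaster expected an electrophilic C1 to favour the contact with C9, though these effects should do little to relieve the array. The forecaster judged that the four-membered product with its two exocyclic double bonds would lie uphill of the reactant, and that the transition state should therefore look like the product. The forecaster concluded that the transition state would be late, with the new C9-C1 bond well along and H9 already nearer N6 than C9. The forecaster also guessed a length for C9-C1, a length for N6-H9 and a height for the barrier.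

Now the calculation. The saddle point comes with a single imaginary frequency of 1922i cm-1. Which atoms carry the motion in that mode? C9-H9 makes up 61% of the stretching of the three forming and breaking bonds in the imaginary mode, and N6-H9 makes up 38% of the stretching of the three forming and breaking bonds in the imaginary mode. C9-C1 makes up 1% of the stretching of the three forming and breaking bonds in the imaginary mode.

Next, the distances. The path opens with C9-H9 at 1.10 Å at the reactant end of the path, and the saddle point has C9-H9 at 1.83 Å at the transition state. The optimised structure also has C9-C1 at 2.02 Å. The forecast of 1.98 Å for C9-C1 is 0.04 Å shorter than the calculated value and counts as a hit. The path closes on C9-C1 at 1.53 Å at the product end of the path.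

For the new bond to nitrogen, the saddle point shows N6-H9 at 1.38 Å at the transition state. The forecast of 1.32 Å for N6-H9 is 0.06 Å shorter than the calculated value and counts as a hit. The far end of the path has N6-H9 at 1.03 Å at the product end of the path.

Distances alone leave the bonding open, so on to bond orders. By bond order is meant the Wiberg bond order in the IAO basis, by charge the IAO charge. The bond order of N6-H9 at the transition state, 0.25, is smaller than that of C9-C1, 0.34. Beside them stand a C9-H9 bond order of 0.10 at the transition state and a C1-N6 bond order of 2.13. C9-H9 stands at 90% of its change in bond order, while C9-C1 stands at 36% of its change in bond order. N6-H9 stands at 28% of its change in bond order. C9-H9 is further along than C9-C1 at the transition state, and C9-H9 is further along than N6-H9 at the transition state. The three forming and breaking bonds have made 51% of their change in bond order on average at the transition state. The blind forecast that the transition state would be late does not hold: this is a central transition state. The optimised structure carries a synchronicity of 0.62 at the transition state. Along the path the bonds change in one stage, and along the path C9-C1 lags behind C9-H9.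

Charges next, as pairs. For the hydrogen the pair is H9 with a charge of 0.13 e at the reactant end of the path and H9 with a charge of 0.37 e at the transition state. For the nitrogen the pair is N6 with a charge of -0.19 e at the reactant end of the path and N6 with a charge of -0.34 e at the transition state.

Last question: how high is the climb? Energies are given in electronic energy at B3LYP-D3(BJ)/def2-SVP in the gas phase, unless something else is named, and a barrier is counted from the minimum at the reactant end of the path. The reaction as a whole carries a 5.9 kcal/mol reaction energy in electronic energy between the minima at the two ends of the path at B3LYP-D3(BJ)/def2-SVP in the gas phase. One figure for the climb is a 95.8 kcal/mol barrier in electronic energy above the minimum at the reactant end of the path at M06-2X/def2-TZVP//B3LYP-D3(BJ)/def2-SVP in the gas phase. Alongside it stands a 94.6 kcal/mol barrier in electronic energy above the minimum at the reactant end of the path at ωB97M-V/def2-TZVP//B3LYP-D3(BJ)/def2-SVP in the gas phase. The figure to keep in mind is a 91.4 kcal/mol barrier in electronic energy above the minimum at the reactant end of the path at B3LYP-D3(BJ)/def2-SVP in the gas phase. The blind forecast of 58.0 kcal/mol for the barrier in electronic energy above the minimum at the reactant end of the path at B3LYP-D3(BJ)/def2-SVP in the gas phase lies 33.4 kcal/mol under the calculated value.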